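A single hydrogen, a methylene end and a pentafluorophenyl ring are the groups at the reacting carbons in `[CH:6]#[N+:5][CH2-:9].Fc1c(F)c(F)c([C:8]#[CH:7])c(F)c1F>>Fc1c(F)c(F)c([C:8]2=[CH:7][CH:6]=[N:5][CH2:9]2)c(F)c1F`. The step drawn here, read from left to right, is a 1,3-dipolar cycloaddition of a nitrile ylide to an alkyne.

The ylide `[CH:6]#[N+:5][CH2-:9]` is an open chain of three heavy atoms. Its C6 bears one hydrogen and is joined by a triple bond to N5, which carries a formal positive charge. N5 is joined by a single bond to C9, a methylene carbon with a formal negative charge. The alkyne `Fc1c(F)c(F)c([C:8]#[CH:7])c(F)c1F` has a triple bond between C7 and C8. C7 is its terminal carbon and bears one hydrogen, whereas C8 bears no hydrogen and is attached to a benzene ring whose remaining five positions all carry fluorine. The product `Fc1c(F)c(F)c([C:8]2=[CH:7][CH:6]=[N:5][CH2:9]2)c(F)c1F` is a neutral molecule with a five-membered ring made up of C8, C7, C6, N5 and C9, in which nitrogen is the single heteroatom. Two bonds form. The new bond C6-C7 joins the two carbons that bear one hydrogen each, and the new bond C9-C8 joins the methylene carbon to the carbon that holds the fluorinated ring. No bond breaks as drawn. C7-C8 is a triple bond in the alkyne and a double bond in the product, and the carbon-nitrogen triple bond of the ylide appears as a carbon-nitrogen double bond in the ring. C8 ends up attached to the fluorinated ring, C7 and C9, while C9 keeps its two hydrogens.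

By reaction energy is meant the difference between the separate, relaxed molecules of the two sides; electronic energies in the gas phase are used throughout; only the level of the energy changes: the geometries are those of B3LYP-D3(BJ)/def2-SVP. From M06-2X/def2-TZVP to ωB97M-V/def2-TZVP this step's reaction energy goes from -93.4 kcal/mol to -97.2 kcal/mol; that is a shift of -3.8 kcal/mol. In this class, with 296 steps counted, the median shift is -4.8 kcal/mol and eight of ten fall between -5.7 kcal/mol and -4.2 kcal/mol; among those counted, this step lies over that span. Given a further step of the class, take 4.8 kcal/mol off its reaction energy at M06-2X/def2-TZVP to estimate the one at ωB97M-V/def2-TZVP; the margin is 0.9 kcal/mol (how far the span above reaches from its median); the margin is on the shift between the two levels alone, not on how accurate either level is. Worked on this step, -93.4 kcal/mol less 4.8 kcal/mol makes -98.2 kcal/mol, against -97.2 kcal/mol at ωB97M-V/def2-TZVP; the difference, 1.0 kcal/mol, is outside the margin.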